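`CCC[C@H:8]1[CH2:3][C:6](=O)[O:2]1>>CCC[CH:8]=[O:2].O=[C:6]=[CH2:3]`

`CC(C)(C)[C@@H:8]1[CH2:3][C:6](=O)[O:2]1>>CC(C)(C)[CH:8]=[O:2].O=[C:6]=[CH2:3]`

As drawn, from left to right, either reaction is a [2+2] cycloreversion of a beta-lactone to a ketene and a carbonyl compound.

The single change between the two structures is the group on C8: a propyl group in the propyl member, a tert-butyl group in the tert-butyl member. Each reactant is a beta-lactone, a four-membered ring with a carbonyl oxygen outside the ring. The ring runs from O2 to the carbonyl carbon C6, on to the methylene carbon C3, then to C8, which carries one hydrogen and the varied group and closes back onto O2. In both members, C3-C8 and O2-C6 break. C3-C6 rises to a double bond, and C8-O2 rises to a double bond. The varied group stands directly on an atom whose bonds change. The ring opens into two molecules: ketene, built from C3 and C6, and an aldehyde, built from C8 and O2. The aldehyde is butanal for the propyl member and pivalaldehyde for the tert-butyl member.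

The two barriers have the same kind of zero: the reactant at its lowest located minimum; no lower barrier is named where the two lie within 1.0 kcal/mol; each structure is optimised at B3LYP-D3(BJ)/def2-SVP, and the harmonic frequencies are computed on it at the same level; every barrier below is computed at B3LYP-D3(BJ)/def2-SVP in the gas phase; a free energy here means 298.15 K and an ideal gas at 1 atm for every molecule. In electronic energy, the propyl member has a barrier of 54.1 kcal/mol and the tert-butyl member one of 52.4 kcal/mol; the tert-butyl member's is the lower by 1.7 kcal/mol. In free energy the calculation gives 50.4 kcal/mol for the propyl member and 48.5 kcal/mol for the tert-butyl member; the tert-butyl member's is the lower by 1.9 kcal/mol. From electronic energy to free energy the propyl member's barrier moves by -3.7 kcal/mol and the tert-butyl member's by -3.9 kcal/mol; taken as the tert-butyl member's barrier less the propyl member's, the gap is -1.7 kcal/mol in electronic energy and -1.9 kcal/mol in free energy, a move of 0.2 kcal/mol. For the 170 pairs counted in this class, which 138 reactions make up, the sizes of the moves have these medians: 3.4 kcal/mol for a barrier, 0.5 kcal/mol for a gap; for eight of ten gaps the move is 0.8 kcal/mol or less; 129 of the pairs have a gap that is called in electronic energy: in free energy the order is kept in 115 of these, turned round in none and too close to call in 14; the count takes in this pair too. Where a further pair of the class comes in, the gap in electronic energy carries over to free energy as it is, within 0.8 kcal/mol in eight cases of ten; a barrier by itself moves by 3.4 kcal/mol in the median, at least twice as far as a gap (0.5 kcal/mol); what is counted is what the change of the kind of energy does to a pair's gap, not the error of the harmonic treatment. The gap of this pair moves by 0.2 kcal/mol, which lies within the 0.8 kcal/mol that covers eight cases of ten; and the order stands: the lower barrier is the tert-butyl member's in electronic energy and in free energy.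

How often such an estimate holds was counted on some computed cases of the class; for further cases it may hold less often.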